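`C[CH:3]([N:7]=[CH2:5])[C:2](=O)O`

On C3 of the reactant sit a methyl group, one hydrogen, the nitrogen N7 and a carboxylic acid group, bound through its carbon C2. N7 is doubly bonded to the methylene end C5, and one of the two hydrogens on C5 is H5. The step as drawn is `C[CH:3]([N:7]=[CH2:5])[C:2](=O)O>>C[CH:3]=[N+:7]=[CH-:5].O=[CH:2]O`. In this step a carbon-hydrogen bond forms, a carbon-carbon bond breaks, a carbon-hydrogen bond breaks and a carbon-nitrogen single bond becomes a double bond; the steps of its class, steps that start from one molecule, taken from two public data sets and computed anew, all share this pattern of bonds between the same elements. The sorting looks at the changing bonds and at which of them share an atom, at nothing beyond in the molecule; the members hold up to 9 non-hydrogen atoms.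

Where does H5 stand on each side? On the left it is bonded to C5, and on the right to C2: C5-H5 breaks and C2-H5 forms.

Which bond divides the molecule? C3-C2 breaks, which parts the carboxylic acid carbon C2 from C3. One molecule stands on the left of the arrow and two stand on the right.

What does each product bear that is new? C2 now carries the former H5 where C3 stood, beside its carbonyl oxygen and its hydroxyl group, and this product is formic acid, `O=CO`. The other product is `[CH-:5]=[N+:7]=[CH:3]C`. There C3-N7 rises to a double bond, and N7, with double bonds to C3 and C5, bears a formal positive charge. C5 carries one hydrogen and a formal negative charge.

The two barriers are taken from the minimum at the reactant end of the path; one level serves throughout, B3LYP-D3(BJ)/def2-SVP, for geometries and harmonic frequencies too; free energies are for an ideal gas at 1 atm, 298.15 K; in this class one molecule passes through the saddle point. To the electronic barrier are added the changes in zero-point energy and thermal enthalpy and the entropy term, which is minus the temperature times the change in entropy. This step's barrier: 65.4 kcal/mol in electronic energy, 61.7 kcal/mol in free energy; the correction is -3.7 kcal/mol. -5.9 kcal/mol is the median correction over 38 of the class's steps, and -7.3 kcal/mol to -3.7 kcal/mol holds four in five of them; the step told here lies at the upper end of that range. Taking 5.9 kcal/mol off the electronic barrier of each of these steps gave the one in free energy to within 2.2 kcal/mol in at least four cases in five: the margin to keep. Applied here the rule yields 59.5 kcal/mol, the calculation 61.7 kcal/mol; that leaves 2.2 kcal/mol, which is inside the margin.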